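Let us read the board first, with `CC[N+:8](=[CH2:9])[O-:3].CC[N:7]=[C:2]=[S:1]>>CC[N:8]1[CH2:9][S:1]/[C:2](=[N:7]\CC)[O:3]1` in front of us. N8 bears an ethyl group and the formal positive charge; next to it sit C9, a methylene end with two hydrogens, and O3, which holds the formal negative charge. So C9, N8 and O3 make a chain of three atoms, with N8 in the middle. In the other molecule C2 stands in the middle, with S1 on one side and N7 on the other, and N7 bears an ethyl group. The ends of the chain are what we connect: C9 goes to S1, and O3 goes to C2. Two bonds form, C9-S1 and O3-C2. C9-N8 drops to a single bond. S1-C2 drops to a single bond as well. The product as drawn holds a five-membered ring. N7 stands outside that ring, joined by a double bond to C2 and still bearing its ethyl group. The formal charges on N8 and O3 are gone in the product as drawn.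

The step drawn here, read from left to right, is a 1,3-dipolar cycloaddition of a nitrone to an isothiocyanate. This way round at the carbon-sulfur double bond is one of several ways in which these two partners could add: at either double bond of the isothiocyanate group, and either way round at each; calculation alone does not settle which way such partners take in an experiment.

Now we walk along the path from the reactant end. For all that comes, energies are given in electronic energy at B3LYP-D3(BJ)/def2-SVP in the gas phase and a barrier is counted from the complex of the two partners, unless something else is named, and by bond order is meant the Wiberg bond order in the IAO basis. We begin with our eyes on C9-S1 and O3-C2. The point at 2% of the stretch of the path in which the bonds change has an electronic energy at B3LYP-D3(BJ)/def2-SVP in the gas phase of 12.6 kcal/mol above the complex of the two partners, with 3.05 Å for C9-S1 (bond order 0.04), 2.50 Å for O3-C2 (0.07).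

Then comes the top of the profile. Where does the transition state lie in the stretch in which the bonds change? 52% of the stretch of the path in which the bonds change lies before the transition state. How far have the two forming bonds come by then, in bond order? The two forming bonds have made 38% of their change in bond order at the transition state, on average: by that measure (under 40% early, over 60% late) it is early; where it lies on the way, in per cent of the stretch, is another measure. Which lengths do C9-S1 and O3-C2 have at the point nearest the transition state? The point at 51% of the stretch of the path in which the bonds change has an electronic energy at B3LYP-D3(BJ)/def2-SVP in the gas phase of 21.2 kcal/mol above the complex of the two partners, with 2.63 Å for C9-S1 (bond order 0.26), 1.83 Å for O3-C2 (0.46). How high does the profile stand at the transition state? The calculation gives a barrier of 21.2 kcal/mol above the complex of the two partners, in electronic energy at B3LYP-D3(BJ)/def2-SVP in the gas phase. Beside it stands a barrier of 20.5 kcal/mol above the complex of the two partners, in electronic energy at ωB97M-V/def2-TZVP//B3LYP-D3(BJ)/def2-SVP in the gas phase. The path runs in one stage.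

We turn to the other end of the stretch and look again at C9-S1 and O3-C2. The point at 99% of the stretch of the path in which the bonds change has an electronic energy at B3LYP-D3(BJ)/def2-SVP in the gas phase of 4.2 kcal/mol above the complex of the two partners, with 1.95 Å for C9-S1 (bond order 0.88), 1.42 Å for O3-C2 (0.95). At 99% of that stretch the path is not yet at its end: the energy there lies 7.1 kcal/mol above the minimum at the product end of the path. The step has a reaction energy that comes to -2.9 kcal/mol between the minima at the two ends of the path, in electronic energy at B3LYP-D3(BJ)/def2-SVP in the gas phase. With the geometries unchanged, a better level, ωB97M-V/def2-TZVP, gives this step a reaction energy of -10.9 kcal/mol.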